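`C[Si](C)(C)[N:1]=[N+:5]=[N-:7].C[C:6](C=O)=[CH2:2]`

The azide `C[Si](C)(C)[N:1]=[N+:5]=[N-:7]` carries a trimethylsilyl group on N1, and its chain runs from N1 through N5 to a bare terminal nitrogen, N7. N5 bears the formal positive charge and N7 the formal negative one. The alkene partner has two ends: C2 is a methylene end with hydrogens alone on it, and C6 bears a methyl group and one further group. That further group is the place where the five members differ. The same azide meets all five alkenes: `[CH2:2]=[C:6](C)C=O` in the formyl member, `C=C(C)C(C)=O` in the acetyl member, `C=C(C)OC` in the methoxy member, `C=C(C)C` in the methyl member and `C=C(C)C#N` in the cyano member.

Which bonds change? In every member N1 bonds to C2 and N7 bonds to C6, and the formyl member writes this out as `C[Si](C)(C)[N:1]=[N+:5]=[N-:7].C[C:6](C=O)=[CH2:2]>>C[Si](C)(C)[N:1]1[N:5]=[N:7][C@:6](C)(C=O)[CH2:2]1`. The product `C[C@@:6]1(C=O)[CH2:2][N:1]([Si](C)(C)C)[N:5]=[N:7]1` has a ring of five atoms: N1, N5, N7, C6 and C2. C2-C6 drops to a single bond, and N1-N5 drops to a single bond as well. At the transition state of each member the reacting atoms form a ring of five atoms. The varied group stands directly on C6, a reacting atom, on the alkene end that meets N7.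

How do the five groups sort as drawn? In the formyl and acetyl members C6 is bonded to a carbonyl carbon, and the two differ by the hydrogen or the methyl group on that carbon. In the cyano member C6 is bonded to a carbon that has a triple bond to nitrogen. In the methoxy member an oxygen stands on C6, and that oxygen carries a methyl group. In the methyl member C6 bears two methyl groups.

What would the structures alone lead one to expect for the barriers? The forecaster reasoned that the azide would be ambiphilic and that any polarizing group on the alkene would give a lower barrier than the plain hydrocarbon. The forecaster expected that the methyl member would have the highest barrier because its alkene would offer neither a low-lying empty orbital nor a strongly raised filled one. It reasoned that conjugating carbonyl groups would lower the empty orbital of the alkene most effectively. It also reasoned that a carbonyl group would delocalize the negative charge building at C6 as N7 approached. The forecaster expected that the formyl group would be the stronger acceptor and would give the lowest barrier, and that the acetyl member would come next. The forecaster judged that the cyano group would conjugate somewhat less strongly and polarize the double bond less, and that its member would come third. The forecaster expected that the methoxy group would raise the filled orbital of the alkene and make its member faster than the methyl member, but that this member would be less activated than the acceptor cases and would come fourth.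

How high are the climbs in the calculation? Energies are given in electronic energy at ωB97M-V/def2-TZVP//B3LYP-D3(BJ)/def2-SVP in the gas phase, unless something else is named, and a barrier is counted from the separated molecules. The blind forecast that the barriers would rise in the order the formyl member, the acetyl member, the cyano member, the methoxy member and the methyl member does not hold: in rising order of the barrier in electronic energy above the separated molecules at ωB97M-V/def2-TZVP//B3LYP-D3(BJ)/def2-SVP in the gas phase: the acetyl member, 19.0 kcal/mol; the formyl member, 20.8 kcal/mol; the cyano member, 21.9 kcal/mol; the methyl member, 24.8 kcal/mol; the methoxy member, 29.6 kcal/mol. The whole series spans a range of 10.6 kcal/mol between the lowest and the highest value of the barrier in electronic energy above the separated molecules at ωB97M-V/def2-TZVP//B3LYP-D3(BJ)/def2-SVP in the gas phase in the series.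

Does the reaction energy go along with the barrier here? In rising order of the reaction energy in electronic energy between the separate, relaxed molecules of the two sides at ωB97M-V/def2-TZVP//B3LYP-D3(BJ)/def2-SVP in the gas phase: the methyl member, -24.2 kcal/mol; the acetyl member, -23.0 kcal/mol; the methoxy member, -21.5 kcal/mol; the formyl member, -20.4 kcal/mol, and the cyano member, -20.2 kcal/mol, about the same. Among the five members, in five of the nine pairs that differ in both, the lower barrier in electronic energy above the separated molecules at ωB97M-V/def2-TZVP//B3LYP-D3(BJ)/def2-SVP in the gas phase goes with the higher reaction energy between the separate, relaxed molecules of the two sides, in the other four with the lower: the two do not go one way together; in one further pair the barrier differs though the reaction energy does not.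

Bond orders come next, and the bond orders are of Wiberg's kind, in the IAO basis, at B3LYP-D3(BJ)/def2-SVP. The transition state is early in all five members. For the new bond at the methylene end, in rising order of the share of its change in bond order that N1-C2 has made at the transition state: the methyl member, 37%, and the methoxy member, 39%, about the same; the cyano member, 45%, and the acetyl member, 46%, and the formyl member, 48%, about the same.

What of the other new bond, the one at C6? N7-C6 has covered 31% of the way to its product bond order at the transition state of the formyl member, and N7-C6 has covered 33% of the way to its product bond order at the transition state of the acetyl member. N7-C6 has covered 37% of the way to its product bond order at the transition state of the methoxy member, and N7-C6 has covered 38% of the way to its product bond order at the transition state of the methyl member. N7-C6 has covered 35% of the way to its product bond order at the transition state of the cyano member.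

How far has the pair of new bonds come as a whole? On average the two forming bonds stand at 39% of their change in bond order at the transition state of the formyl member, and on average the two forming bonds stand at 39% of their change in bond order at the transition state of the acetyl member. On average the two forming bonds stand at 38% of their change in bond order at the transition state of the methoxy member, and on average the two forming bonds stand at 37% of their change in bond order at the transition state of the methyl member. On average the two forming bonds stand at 40% of their change in bond order at the transition state of the cyano member.

How evenly do the bonds change? The calculation has a synchronicity of 0.79 at the transition state of the formyl member and a synchronicity of 0.83 at the transition state of the acetyl member. The cyano member has a synchronicity of 0.87 at the transition state of the cyano member. The other two come with a synchronicity of 0.97 at the transition state of the methoxy member and a synchronicity of 0.99 at the transition state of the methyl member.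

One quantity remains: the distance N1-C2 at the transition state. The optimised structures have N1-C2 at 1.97 Å at the transition state of the formyl member and N1-C2 at 2.00 Å at the transition state of the acetyl member. The cyano member has N1-C2 at 2.00 Å at the transition state of the cyano member. The other two stand at N1-C2 at 2.09 Å at the transition state of the methoxy member and N1-C2 at 2.12 Å at the transition state of the methyl member. Does the N1-C2 distance go along with the barrier? Among the five members, in every pair that differs in both, the lower barrier in electronic energy above the separated molecules at ωB97M-V/def2-TZVP//B3LYP-D3(BJ)/def2-SVP in the gas phase goes with the shorter N1-C2 distance at the transition state; in four further pairs the barrier differs though that distance does not.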